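`C[Si:1](C)(C)[CH2:8][C:5](c1ccco1)=[O:3]>>C[Si:1](C)(C)[O:3][C:5](c1ccco1)=[CH2:8]`

`C[Si:1](C)(C)[CH2:8][C:5](C1CC1)=[O:3]>>C[Si:1](C)(C)[O:3][C:5](C1CC1)=[CH2:8]`

The two reactions shown share their class: either one, taken from left to right as drawn, is a 1,3-shift of a silyl group from carbon to oxygen.

The single change between the two structures is the group on C5: a furan ring bonded through its carbon next to the ring oxygen in the 2-furyl member, a three-membered carbon ring in the cyclopropyl member. On the left-hand side of each reaction stands a ketone, in which C5 carries O3 as the carbonyl oxygen and is bonded to the methylene carbon C8, and C8 bears the trimethylsilyl group through Si1. On the right-hand side stands a silyl enol ether, whose C8 is a terminal methylene end. The Si1-O3 bond is new on the right-hand side, and the Si1-C8 bond is gone. Between the same two sides, C8-C5 rises to a double bond and C5-O3 drops to a single bond. On the left-hand side the changed group is bonded to C5, an atom of both C8-C5 and C5-O3, and on the right-hand side it stands on C5 again. Si1 stands beyond C8 from the group on the left-hand side and beyond O3 on the right-hand side.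

What is compared throughout is the electronic reaction energy in the gas phase; reaction energies are ranked with their signs, the more negative being the lower, and not ranked at 1.0 kcal/mol or less apart; for both members the reaction energy is taken between the reactant and the product, each at its lowest located minimum, right-hand side less left-hand side; the structures of reactants and products were optimised once, at B3LYP-D3(BJ)/def2-SVP, and both levels use them.

For the reaction energy at M06-2X/def2-TZVP the calculation returns -11.5 kcal/mol for the 2-furyl member and -9.9 kcal/mol for the cyclopropyl member; the difference comes to 1.6 kcal/mol, and the lower value belongs to the 2-furyl member.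

The 2-furyl member's reaction energy at ωB97M-V/def2-TZVP amounts to -8.3 kcal/mol, the cyclopropyl member's to -7.4 kcal/mol, 0.9 kcal/mol from each other: no lower member is named.

On paper, the cyclopropyl member's reaction forwards and the 2-furyl member's backwards add up to an exchange, whose energy is the cyclopropyl member's reaction energy less the 2-furyl member's.

On going from M06-2X/def2-TZVP to ωB97M-V/def2-TZVP the reaction energy of the 2-furyl member shifts by +3.2 kcal/mol, the one of the cyclopropyl member by +2.5 kcal/mol; the difference between the two changes by 0.7 kcal/mol, from +1.6 kcal/mol to +0.9 kcal/mol.

For 196 pairs from 185 reactions of the class, by size, reaction energies shift by 3.0 kcal/mol in the median and differences change by 0.3 kcal/mol; eight in ten differences change by no more than 0.6 kcal/mol; ranking is possible at M06-2X/def2-TZVP for 144 pairs: at ωB97M-V/def2-TZVP the ranking comes out the same in 134, opposite in none, too close to call in 10; this pair is part of that count.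

If the pair is a new one of this class, no correction is applied: the difference at M06-2X/def2-TZVP is taken over at ωB97M-V/def2-TZVP, and eight times out of ten that misses by 0.6 kcal/mol or less; the ranking is kept in 134 of 144 ranked pairs; for a single reaction energy the median shift is 3.0 kcal/mol, two times the difference's 0.3 kcal/mol or more; the accuracy of either level is not what these counts test.

This pair's own difference changes by 0.7 kcal/mol between the two settings, outside the rule's 0.6 kcal/mol; at M06-2X/def2-TZVP the lower reaction energy belongs to the 2-furyl member; at ωB97M-V/def2-TZVP the call is too close.

How often such an estimate holds was counted on some computed cases of the class; for further cases it may hold less often.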